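`C[c:2]1[n:5][cH:9][cH:6][n:10][n:1]1.C[C:3](C)=[CH2:7]>>C[C@:2]12[N:5]=[CH:9][C@H:6]([N:10]=[N:1]1)[C:3](C)(C)[CH2:7]2`

`C[c:2]1[n:5][cH:9][cH:6][n:10][n:1]1.CC(=O)N[C:3](C)=[CH2:7]>>CC(=O)N[C@@:3]1(C)[C@@H:6]2[CH:9]=[N:5][C@@:2](C)([N:1]=[N:10]2)[CH2:7]1`

One class holds both reactions shown: taken from left to right as drawn, either one is a Diels-Alder reaction of an azine with an alkene or allene.

The methyl member and the acetamido member have the same ring on the left-hand side: six atoms in the sequence C2, N5, C9, C6, N10, N1, with a methyl group on C2. The other molecule on that side is in each case an alkene, with a terminal methylene carbon, C7, double-bonded to C3. The right-hand side of each reaction is one bicyclic molecule, with C2 and C6 as bridgeheads linked by three bridges of two atoms each: N5 and C9, N1 and N10, C7 and C3. Two bonds form, C2-C7 and C6-C3. C7-C3 drops to a single bond. C2-N1, C2-N5, N10-C6 and C9-C6 are single bonds on the right-hand side, while N1-N10 and N5-C9 are double bonds there. The one change of group lies on C3. In the methyl member, C3 carries two methyl groups; in the acetamido member, it carries one methyl group and one acetamido group, bonded through its nitrogen. The changed group stands directly on C3, an atom whose bonds change: on the left-hand side this is an alkene carbon, and on the right-hand side a ring carbon bonded to C6 and C7.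

Both reaction energies are defined alike: the difference between the separate, relaxed molecules of the two sides, with the left-hand side subtracted; reactants and products keep the structures optimised at B3LYP-D3(BJ)/def2-SVP, where their harmonic frequencies are computed as well; reaction energies are ranked with their signs, the more negative being the lower, and not ranked at 1.0 kcal/mol or less apart; the level B3LYP-D3(BJ)/def2-SVP and the gas phase are common to the four reaction energies; the conditions behind a free energy are an ideal gas at 1 atm for each molecule, and 298.15 K; both reactions join two molecules into one; the entropy lost with the free motion of two molecules enters only the free energy, with a plus sign.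

In electronic energy the methyl member shows a reaction energy of -12.5 kcal/mol, the acetamido member one of -10.9 kcal/mol, so that the methyl member lies 1.6 kcal/mol lower.

The methyl member has a reaction energy of 6.3 kcal/mol in free energy, the acetamido member one of 8.9 kcal/mol, so that the methyl member lies 2.6 kcal/mol lower.

Subtracting the methyl member's reaction energy from the acetamido member's gives the energy of a formal exchange: the acetamido member's reaction forwards, the methyl member's backwards.

The shifts from electronic energy to free energy are +18.8 kcal/mol (the methyl member) and +19.8 kcal/mol (the acetamido member): the difference goes from +1.6 kcal/mol to +2.6 kcal/mol, a change of 1.0 kcal/mol.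

In this class, where 319 pairs of 277 reactions are counted, 0.6 kcal/mol is the median size of a difference's change, 18.9 kcal/mol that of a reaction energy's shift; in eight pairs out of ten the change is 1.1 kcal/mol or less; of 233 pairs with a lower member in electronic energy, that member is still the lower in free energy in 213, the other one in none, and the call is too close in 20; this pair is one of the pairs counted for the class.

If a further pair from the class is to be judged, estimate the difference in free energy by the one in electronic energy; eight times out of ten the two lie within 1.1 kcal/mol; the ranking is kept in 213 of 233 ranked pairs; single reaction energies are shifted at least twice as much, 18.9 kcal/mol against 0.6 kcal/mol in the median; the 1.1 kcal/mol reflects how the differences scatter, not how accurate the harmonic treatment is.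

Carried over unchanged, this pair's difference would be off by 1.0 kcal/mol, within the 1.1 kcal/mol allowed; in electronic energy as in free energy, the lower reaction energy belongs to the methyl member.

How often such an estimate holds was counted on some computed cases of the class; for further cases it may hold less often.

B3LYP-D3(BJ)/def2-SVP puts the electronic reaction energies too high: on the same geometries ωB97M-V/def2-TZVP gives -17.1 kcal/mol for the methyl member and -16.7 kcal/mol for the acetamido member. By those values the two reaction energies are too close to rank.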